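`C/[N+:2]([CH2-:7])=[CH:5]\C.CO[C:1]#[C:6]C`

The single change between our two alkynes is one atom on C1: `CC#COC` carries a methoxy group there and `CC#CSC` carries a methylthio group, an oxygen in one and a sulfur in the other. Both meet the same partner, `C/[N+:2]([CH2-:7])=[CH:5]\C`, and we draw the methoxy reaction in full: `C/[N+:2]([CH2-:7])=[CH:5]\C.CO[C:1]#[C:6]C>>CO[C:1]1=[C:6](C)[CH2:7][N:2](C)[C@H:5]1C`.

Let us read the drawing. The methylene carbon C7 and the carbon C5 both sit on N2, and the two alkyne carbons C1 and C6 bridge them. Two bonds form, C5-C1 and C7-C6, and a ring of five atoms closes, made of C1, C6, C7, N2 and C5. C5-N2 drops to a single bond. C1 gains a bond, and the group we changed stands directly on it. C6, its neighbour, also gains a bond and carries a methyl group in both reactions.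

That leaves us with some open questions. How high is the barrier in each member? Does the new bond at C1 come along differently from the new bond at C6? How evenly do the two bonds change? Where does each reaction end?

We need one convention in place: barriers are counted from the separated molecules; unless something else is named they are given in electronic energy, in the gas phase, at ωB97M-V/def2-TZVP//B3LYP-D3(BJ)/def2-SVP. Now the swap itself, read from sulfur to oxygen: going from the methylthio member to the methoxy member raises the barrier in electronic energy above the separated molecules at ωB97M-V/def2-TZVP//B3LYP-D3(BJ)/def2-SVP in the gas phase by 2.9 kcal/mol, from -3.5 kcal/mol to -0.6 kcal/mol.

Next we look at each transition state, with one more convention on the board: bond orders are Wiberg bond orders in the IAO basis, at B3LYP-D3(BJ)/def2-SVP. As for where on the path each saddle point sits, the transition state is early in both members.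

We start at C5-C1, the bond that forms at the carbon carrying the changed group, and ask how far it has come in each member. Then we ask the same of C7-C6, at the neighbouring carbon. Setting the two members side by side, the two members are about the same in the mean share of their change in bond order that the two forming bonds have made, the share of its change in bond order that C5-C1 has made and the share of its change in bond order that C7-C6 has made, all at the transition state.

Within the methylthio member we can set its two bonds against each other: C7-C6 and C5-C1 are about equally far along at the transition state of the methylthio member. How evenly do the two bonds change across the pair? The synchronicity at the transition state of the methoxy member, 0.92, is larger than that at the transition state of the methylthio member, 0.85.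

Where does each step end? Each member arrives at its five-membered ring, with C1 and C6 now joined by a double bond and the group still on C1. The reaction energy in electronic energy between the separate, relaxed molecules of the two sides at ωB97M-V/def2-TZVP//B3LYP-D3(BJ)/def2-SVP in the gas phase for the methylthio member, -91.9 kcal/mol, is higher than that for the methoxy member, -98.5 kcal/mol.

We finish with the same pair of barriers from the geometry calculation: the barrier in electronic energy above the separated molecules at B3LYP-D3(BJ)/def2-SVP in the gas phase for the methylthio member, -5.9 kcal/mol, is lower than that for the methoxy member, -2.5 kcal/mol.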